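Look at the reactant with me, `[CH2:8]=[C:7](OC)[O:4][CH2:9][C:3](=[CH2:2])c1ccc(Br)cc1`. C7 carries a methoxy group and O4, and it has a double bond to the methylene end C8. O4 leads on to the methylene carbon C9, and C9 is joined to C3. C3 bears a bromophenyl group and has a double bond to the methylene end C2.

The step drawn here, read from left to right, is a Claisen-type [3,3]-sigmatropic rearrangement of an allyl vinyl or allyl aryl ether, sulfide or amine.

What has to change? C8-C2 forms and O4-C9 breaks. C7-O4 rises to a double bond, and so does C9-C3, while C8-C7 and C3-C2 each drop to a single bond. You end at `[CH2:9]=[C:3]([CH2:2][CH2:8][C:7](=[O:4])OC)c1ccc(Br)cc1`, where C7 is the carbon of an ester group. At the transition state the reacting atoms form a ring of six atoms, a chair.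

How high should the climb be, judging from the structures alone? The forecaster reasoned that the methoxy group on C7 would stabilise the transition state and bring the barrier below that of the bare allyl vinyl ether. The aryl group on C3 should be roughly neutral for the barrier, and the remote bromine should have only a small effect.

And the energy of the whole step? The forecaster reasoned that a weak carbon-oxygen single bond and the double bond at C7 would be traded for a carbon-carbon single bond and a full ester carbonyl. It expected the step to be downhill, with the conjugation of the aryl group kept.

Now for the energies. So that you know what we are quoting, the level is ωB97M-V/def2-TZVP//B3LYP-D3(BJ)/def2-SVP in the gas phase and the energies are given in electronic energy, unless something else is named; a barrier is counted from the reactant at its lowest located minimum. For this saddle point the calculation arrives at a barrier in electronic energy above the reactant at its lowest located minimum at ωB97M-V/def2-TZVP//B3LYP-D3(BJ)/def2-SVP in the gas phase that comes to 22.4 kcal/mol. The blind forecast of 24.0 kcal/mol for the barrier in electronic energy above the reactant at its lowest located minimum at ωB97M-V/def2-TZVP//B3LYP-D3(BJ)/def2-SVP in the gas phase lies 1.6 kcal/mol over the calculated value and counts as a hit. Across the step you get a -37.5 kcal/mol reaction energy in electronic energy between the separate, relaxed molecules of the two sides at ωB97M-V/def2-TZVP//B3LYP-D3(BJ)/def2-SVP in the gas phase. The blind forecast of -24.0 kcal/mol for the reaction energy in electronic energy between the separate, relaxed molecules of the two sides at ωB97M-V/def2-TZVP//B3LYP-D3(BJ)/def2-SVP in the gas phase lies 13.5 kcal/mol over the calculated value.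

Where does the count begin? Move the zero, and the same saddle point carries a barrier in electronic energy above the minimum at the reactant end of the path at ωB97M-V/def2-TZVP//B3LYP-D3(BJ)/def2-SVP in the gas phase that comes to 20.2 kcal/mol.

Now hold the geometries still and change the level. With the saddle point and the minima on both sides kept as optimised at B3LYP-D3(BJ)/def2-SVP, the barrier in electronic energy above the reactant at its lowest located minimum in the gas phase comes to 18.2 kcal/mol at B3LYP-D3(BJ)/def2-SVP, 15.8 kcal/mol at B3LYP-D3(BJ)/6-31G(d), 23.6 kcal/mol at M06-2X/def2-TZVP, 20.4 kcal/mol at PBE0-D3(BJ)/def2-SVP and 22.4 kcal/mol at ωB97M-V/def2-TZVP. What moves, measured from the geometry's own level? Set against B3LYP-D3(BJ)/def2-SVP, B3LYP-D3(BJ)/6-31G(d)//B3LYP-D3(BJ)/def2-SVP lowers the barrier, counted from the reactant at its lowest located minimum, by 2.4 kcal/mol, both in electronic energy in the gas phase. On the other side, set against B3LYP-D3(BJ)/def2-SVP, M06-2X/def2-TZVP//B3LYP-D3(BJ)/def2-SVP raises the barrier, counted from the reactant at its lowest located minimum, by 5.4 kcal/mol, both in electronic energy in the gas phase. Likewise, set against B3LYP-D3(BJ)/def2-SVP, PBE0-D3(BJ)/def2-SVP//B3LYP-D3(BJ)/def2-SVP raises the barrier, counted from the reactant at its lowest located minimum, by 2.2 kcal/mol, both in electronic energy in the gas phase.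

Last, what do the surroundings do? Going from the gas phase to a conductor-like polarizable continuum model of acetonitrile at B3LYP-D3(BJ)/def2-SVP, in electronic energy, moves the barrier, counted from the reactant at its lowest located minimum, by 0.0 kcal/mol, which counts as about the same. With the other model for that solvent, going from the gas phase to the SMD (solvation model based on density) continuum model of acetonitrile at B3LYP-D3(BJ)/def2-SVP, in electronic energy, moves the barrier, counted from the reactant at its lowest located minimum, by 0.3 kcal/mol, which counts as about the same. Turn to the second solvent: going from the gas phase to a conductor-like polarizable continuum model of toluene at B3LYP-D3(BJ)/def2-SVP, in electronic energy, moves the barrier, counted from the reactant at its lowest located minimum, by 0.0 kcal/mol, which counts as about the same. Finally, going from the gas phase to the SMD (solvation model based on density) continuum model of toluene at B3LYP-D3(BJ)/def2-SVP, in electronic energy, moves the barrier, counted from the reactant at its lowest located minimum, by 0.0 kcal/mol, which counts as about the same.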